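The isobutyl member: `CC(C)C[N+:8]([B-:2](Cl)(Cl)[CH2:5][CH:1]=[CH2:7])=[CH2:3]>>CC(C)C[N:8]([B:2](Cl)Cl)[CH2:3][CH2:7][CH:1]=[CH2:5]`

The tert-butyl member: `CC(C)(C)[N+:8]([B-:2](Cl)(Cl)[CH2:5][CH:1]=[CH2:7])=[CH2:3]>>CC(C)(C)[N:8]([B:2](Cl)Cl)[CH2:3][CH2:7][CH:1]=[CH2:5]`

The two reactions drawn here belong to one class: read from left to right, each is a transfer of the allyl group from boron to the imine carbon within the adduct of an allylborane with an imine, over a ring of six, giving an aminoborane.

One change separates the two structures: the group on N8. The isobutyl member has an isobutyl group there, joined to N8 through a methylene carbon; the tert-butyl member has a tert-butyl group, joined through a carbon that carries three methyl groups. Now the common frame, one molecule in each case. B2 carries two chlorines and the allyl chain, and it is bonded to N8, with a formal negative charge on B2 and a formal positive charge on N8. N8 is doubly bonded to the methylene carbon C3. The allyl chain runs from B2 to C5, then to C1, and C1 is doubly bonded to the terminal carbon C7. In both members, the C7-C3 bond forms and the C5-B2 bond breaks. C7-C1 drops to a single bond, C1-C5 rises to a double bond, and N8-C3 drops to a single bond. Note the position: the changed group is on N8, which is directly bonded to C3 and B2, the atoms that gain and lose a bond. Each product is neutral, with no formal charges: N8 keeps its group and its bond to B2, which still holds both chlorines, and N8 now also carries a four-carbon chain running C3, C7, C1, C5.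

The numbers compared are electronic energies in the gas phase; two barriers that lie 1.0 kcal/mol or less apart count as too close to call; either member's barrier starts from the reactant at its lowest located minimum; the geometries come from B3LYP-D3(BJ)/def2-SVP for both levels.

The barriers at B3LYP/def2-SVP are 6.6 kcal/mol for the isobutyl member and 8.9 kcal/mol for the tert-butyl member; between the two lies a gap of 2.3 kcal/mol, the isobutyl member being the lower.

At B3LYP-D3(BJ)/def2-SVP one finds a barrier of 6.0 kcal/mol for the isobutyl member and of 7.9 kcal/mol for the tert-butyl member; the isobutyl member's is the lower by 1.9 kcal/mol.

The isobutyl member's barrier moves by -0.6 kcal/mol from B3LYP/def2-SVP to B3LYP-D3(BJ)/def2-SVP, the tert-butyl member's by -1.0 kcal/mol; the gap between the two, counted as the tert-butyl member's barrier less the isobutyl member's, changes from +2.3 kcal/mol to +1.9 kcal/mol, by 0.4 kcal/mol.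

Taking the counted pairs of the class together, 101 pairs of 97 reactions, 1.5 kcal/mol is the median size of a barrier's move and 0.3 kcal/mol that of a gap's; eight of ten gaps move by 1.1 kcal/mol or less; of the 73 pairs whose gap is called at B3LYP/def2-SVP, the order at B3LYP-D3(BJ)/def2-SVP is the same in 64, the reverse in none and too close to call in 9; this pair is one of those counted.

With a further pair of the class in view, the gap at B3LYP-D3(BJ)/def2-SVP is estimated as the gap at B3LYP/def2-SVP, plus or minus 1.1 kcal/mol in eight cases of ten; against a gap's 0.3 kcal/mol, a barrier's own median move is 1.5 kcal/mol: twice as much or more; none of these numbers says how accurate either level is.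

This pair's own move of the gap, 0.4 kcal/mol, lies within the 1.1 kcal/mol that covers eight cases of ten; and the order stands: the lower barrier is the isobutyl member's at B3LYP/def2-SVP and at B3LYP-D3(BJ)/def2-SVP.

How often such an estimate holds was counted on some computed cases of the class; for further cases it may hold less often.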